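Start with the bonds that form and break in this step: `[Pd:6](<-[P:1](C1CCCCC1)(C1CCCCC1)C1CCCCC1)([Br:5])[C@H:4](C(=O)OC)[CH2:3]c1ccc(cc1Cl)NC(=O)Nc1ccc(Cl)cc1Cl>>[PdH:6]<-1([Br:5])(<-[CH:4](=[CH:3]1c1ccc(NC(=O)Nc2c(Cl)cc(cc2)Cl)cc1Cl)C(=O)OC)<-[P:1](C1CCCCC1)(C1CCCCC1)C1CCCCC1`. By the drawing, Pd6-H3 forms, and C3-H3 breaks; C3 joins Pd6 as part of the bound alkene. The origin of both geometries and energies is a neural network potential, OrbMol v2. Arrows in the drawing mark atoms through which ligands lend electrons to the metal, and neighbouring carbons with arrows are held side-on as one unit. What happens here is the loss of a beta hydrogen from a palladium alkyl to the metal. In the starting complex Pd6 holds tricyclohexylphosphine and bromide.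

Read the rest of the start drawing outward from the metal. C4 is the carbon attached to Pd6, and it carries a methyl ester, one hydrogen and C3. C3 carries H3, a second hydrogen and an aryl ring. That ring has a chlorine on the neighbouring ring carbon and a urea nitrogen opposite the attachment point, and the urea leads out to a second aryl ring with its own pair of chlorines. In the end drawing C4 and C3 share a double bond, the ester stays on C4, the aryl ring stays on C3, and the stereocentre at C4 is gone.

The atoms to watch are H3, C3, C4 and Pd6, and the drawing leaves three matters open. Is H3 already in touch with the metal before it moves? At the start H3 and C3 are held by Pd6 in an agostic contact, which the drawing leaves out. Which groups face each other across the metal? At the start C4 stands across Pd6 from P1, at the end the former H3 from Br5, and no rearranged form was calculated. Which way round does the alkene come out? The bound alkene ends with its two groups on one side of the double bond.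

Now follow the atoms through the three points, beginning with the travelling hydrogen. C3-H3 is 1.20 Å in the first minimum and 1.64 Å at the transition state. Pd6-H3 goes from 1.54 Å at the transition state to 1.53 Å in the second minimum. The angle C3-H3-Pd6 is 89° at the transition state and 67° in the second minimum. The carbon frame comes next. At the transition state C4-C3 stands at 1.41 Å; it is 1.49 Å in the first minimum and 1.37 Å in the second minimum. Pd6-C3 is 2.28 Å in the first minimum and 2.24 Å in the transition structure. Pd6-C4 is 2.03 Å in the first minimum, 2.16 Å at the saddle and 2.35 Å in the second minimum. Then come the other two ligands on the metal. Pd6-P1 is 2.37 Å in the first minimum, 2.32 Å at the saddle and 2.26 Å in the second minimum. Pd6-Br5 runs from 2.44 Å in the first minimum to 2.49 Å in the transition state and to 2.54 Å in the second minimum.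

On to the energies. OrbMol v2 imitates ωB97M-V/def2-TZVPD; a small network trained at that level on like steps corrected the electronic energies. The electronic energies contain no zero-point energy, while a hydrogen moves in this step. Counting starts at the starting minimum, with gas-phase electronic energy. The step climbs over an activation barrier of 2.8 kcal/mol. A single initial conformer lies behind the barrier. The second minimum sits 3.7 kcal/mol below the first. One barrier of the step, forward or back, lies near the method's error. Only this step of the cycle was computed.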